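What happens between these two molecules, atom by atom, and how high is the barrier: `[CH2:1]=[N+:8]=[N-:4].CN(Cc1ccccc1)[C:6]#[N:7]>>CN(Cc1ccccc1)[C:6]1=[N:7][N:4]=[N:8][CH2:1]1`?

Let us take the two partners in turn, starting with what the drawing shows. The left-hand molecule is diazomethane, a chain of three atoms. C1 at one end is a methylene carbon with two hydrogens, and it is double-bonded to N8. N8 stands in the middle and carries the formal plus charge. N4 at the other end carries the formal minus charge and has no substituent. The right-hand molecule is a cyanamide: its cyano group is C6 triple-bonded to N7. The one other neighbour of C6 is an amine nitrogen, and that nitrogen holds a methyl group and a benzyl group. N7 is the terminal atom of the cyano group and has nothing else on it.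

The step drawn here, read from left to right, is a 1,3-dipolar cycloaddition of a diazo compound to a nitrile.

Now take the two ends of the diazomethane chain. C1 meets C6, and the new bond C1-C6 forms. N4 meets N7, and the new bond N4-N7 forms. Two bonds form in this way, and they link the ends of the chain to the two atoms of the cyano group. In the drawn structures, C1-N8 drops to a single bond, and C6-N7 drops to a double bond.

The product has a new ring of five atoms, C1, N8, N4, N7 and C6, and the formal charges on N8 and N4 are gone. C1 remains a methylene carbon, now bonded to C6 and N8, and C6 keeps its amine nitrogen with the methyl and benzyl groups.

On geometries from B3LYP-D3(BJ)/def2-SVP throughout: electronic energies in the gas phase, with barriers from the separated molecules. From M06-2X/def2-TZVP to ωB97M-V/def2-TZVP this step's barrier goes from 22.4 kcal/mol to 20.6 kcal/mol: by -1.8 kcal/mol. Its class, 47 steps computed alike, has a median of -1.8 kcal/mol for that change, with eight of ten from -2.9 kcal/mol to -1.0 kcal/mol: this step lies inside that span. For a next step of this class computed alike: add the class's median to the barrier at M06-2X/def2-TZVP and allow for 1.1 kcal/mol: in eight of ten or more of these steps the sum lay that near the barrier at ωB97M-V/def2-TZVP. For this step too the sum came within the allowance: 20.6 kcal/mol, 0.0 kcal/mol from its barrier at ωB97M-V/def2-TZVP; taken as it is, the barrier at M06-2X/def2-TZVP misses that at ωB97M-V/def2-TZVP by 1.8 kcal/mol; this step is itself among the 47 steps counted.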